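`C[N+:6](=[CH2:5])[N-:3]C(=O)C(F)(F)F.Clc1ccc([C:1]#[CH:7])cc1`

I read the drawing and name what sits on each reacting atom. N3 carries a formal negative charge and a carbonyl group, and that carbonyl bears a trifluoromethyl group. N6 carries a formal positive charge and a methyl group, and it is double-bonded to C5, a methylene end. In the other molecule, C1 and C7 are the two alkyne carbons. C1 holds a phenyl ring with chlorine para to the alkyne, and C7 holds one hydrogen.

Here is the whole step: `C[N+:6](=[CH2:5])[N-:3]C(=O)C(F)(F)F.Clc1ccc([C:1]#[CH:7])cc1>>C[N:6]1[CH2:5][CH:7]=[C:1](c2ccc(Cl)cc2)[N:3]1C(=O)C(F)(F)F`.

Two bonds form: C5-C7 and N3-C1. C5-N6 drops to a single bond. C7 and C1 stay bonded, and the product draws them with a double bond. The product has a five-membered ring.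

The step drawn here, read from left to right, is a 1,3-dipolar cycloaddition of an azomethine imine to an alkyne.

Now my questions. How high is the barrier? Does it stay one number when I change the kind of energy? Where does the step end?

I need a convention before I write any energy. Energies are given in electronic energy at ωB97M-V/def2-TZVP//B3LYP-D3(BJ)/def2-SVP in the gas phase and a barrier is counted from the separated molecules, unless something else is named.

I start from the bare electronic energy. The saddle point stands at a barrier of 10.4 kcal/mol in electronic energy above the separated molecules at ωB97M-V/def2-TZVP//B3LYP-D3(BJ)/def2-SVP in the gas phase.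

I move on to zero-point energy. For this kind of energy I write down a barrier of 11.0 kcal/mol in electronic energy with zero-point energy above the separated molecules at ωB97M-V/def2-TZVP//B3LYP-D3(BJ)/def2-SVP in the gas phase. At B3LYP-D3(BJ)/def2-SVP in the gas phase, electronic energy with zero-point energy in place of electronic energy moves the barrier, counted from the separated molecules, by 0.6 kcal/mol: the two values count as about the same.

Enthalpy is my next stop. The calculation places the saddle point at a barrier of 10.8 kcal/mol in enthalpy above the separated molecules at ωB97M-V/def2-TZVP//B3LYP-D3(BJ)/def2-SVP in the gas phase. At B3LYP-D3(BJ)/def2-SVP in the gas phase, enthalpy in place of electronic energy moves the barrier, counted from the separated molecules, by 0.4 kcal/mol: the two values count as about the same.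

The free energy of activation is the free energy of the saddle point minus that of the separated molecules, at a given temperature and standard state. With every mode treated as harmonic, the step has a barrier of 24.3 kcal/mol in free energy (harmonic, 1 atm) above the separated molecules at ωB97M-V/def2-TZVP//B3LYP-D3(BJ)/def2-SVP in the gas phase. At B3LYP-D3(BJ)/def2-SVP in the gas phase, free energy (harmonic, 1 atm) in place of electronic energy raises the barrier, counted from the separated molecules, by 13.9 kcal/mol.

I take up the low modes now. Their treatment after Grimme gives a barrier of 25.2 kcal/mol in free energy (low modes after Grimme, 1 atm) above the separated molecules at ωB97M-V/def2-TZVP//B3LYP-D3(BJ)/def2-SVP in the gas phase. At B3LYP-D3(BJ)/def2-SVP in the gas phase, free energy (low modes after Grimme, 1 atm) in place of electronic energy raises the barrier, counted from the separated molecules, by 14.8 kcal/mol.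

The standard state is the last thing I change. I keep the harmonic treatment and note a barrier of 22.4 kcal/mol in free energy (harmonic, 1 M) above the separated molecules at ωB97M-V/def2-TZVP//B3LYP-D3(BJ)/def2-SVP in the gas phase. At B3LYP-D3(BJ)/def2-SVP in the gas phase, free energy (harmonic, 1 M) in place of electronic energy raises the barrier, counted from the separated molecules, by 12.0 kcal/mol. I return to the treatment after Grimme and note a barrier of 23.3 kcal/mol in free energy (low modes after Grimme, 1 M) above the separated molecules at ωB97M-V/def2-TZVP//B3LYP-D3(BJ)/def2-SVP in the gas phase. At B3LYP-D3(BJ)/def2-SVP in the gas phase, free energy (low modes after Grimme, 1 M) in place of electronic energy raises the barrier, counted from the separated molecules, by 12.9 kcal/mol.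

That settles the saddle point. I turn to the end of the path, the ring.

The step has a reaction energy that comes to -44.0 kcal/mol in electronic energy between the minima at the two ends of the path at B3LYP-D3(BJ)/def2-SVP in the gas phase.

The path has a reaction energy that comes to -44.8 kcal/mol in electronic energy between the minima at the two ends of the path at ωB97M-V/def2-TZVP//B3LYP-D3(BJ)/def2-SVP in the gas phase.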